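`[NH:3]=[CH2:7].C[N:4]([OH:1])[CH2:9]C`

The reacting atoms close a ring of six at the transition state: O1, H1, N3, C7, C9 and N4. Two molecules supply them. The imine `[NH:3]=[CH2:7]` brings N3 and C7, joined by a double bond as drawn. The hydroxylamine `C[N:4]([OH:1])[CH2:9]C` brings the other four: N4 carries a methyl group, the hydroxyl group made of O1 and H1, and an ethyl group whose methylene carbon is C9. The products are `C[N:4]=[O:1]` and `C[CH2:9][CH2:7][NH2:3]`.

Reading the two sides against each other gives the list of changes. C7-C9 forms, and N3-H1 forms. C9-N4 breaks, and H1-O1 breaks. N4-O1 rises to a double bond, and C7-N3 drops to a single bond. In sum the hydroxylamine hands a hydrogen to the nitrogen end of the imine and its ethyl group to the carbon end, leaving a nitroso compound.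

The drawn structures leave several things open. Is the hydrogen passed on while the ethyl group still sits on N4, or do the carbon atoms move with it? Where on the path does the transition state lie? How high is the barrier?

Two conventions are needed for what comes next. Throughout, by bond order is meant the Wiberg bond order in the IAO basis. For the energies, the level is B3LYP-D3(BJ)/def2-SVP in the gas phase and the energies are given in electronic energy, unless something else is named; a barrier is counted from the complex of the two partners.

The place to look on the reactant side of the summit is the hydrogen H1 between its two heteroatoms, and beside it the link that holds C9 to N4. In the calculation, at 26% of the stretch of the path in which the bonds change the electronic energy at B3LYP-D3(BJ)/def2-SVP in the gas phase is 49.7 kcal/mol above the complex of the two partners, with C7-C9 at 2.55 Å (bond order 0.06), N3-H1 at 1.48 Å (0.23), C9-N4 at 1.89 Å (0.79), H1-O1 at 1.02 Å (0.65).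

What of the summit itself? As for its position, the transition state lies at 47% of the stretch of the path in which the bonds change. Taking all four bonds into account, judged by how far the bond changes have come, the transition state is central. The computed path reaches there a barrier of 66.4 kcal/mol in electronic energy above the complex of the two partners at B3LYP-D3(BJ)/def2-SVP in the gas phase. A single-point energy on the same geometry yields a barrier of 78.0 kcal/mol in electronic energy above the complex of the two partners at ωB97M-V/def2-TZVP//B3LYP-D3(BJ)/def2-SVP in the gas phase.

The question of sequence can be put for the hydrogen and the carbon-carbon bond. On the side of the hydrogen acceptor, along the path N3-H1 changes before C7-C9. On the side of the hydrogen donor, along the path H1-O1 changes before C7-C9. The positions of the individual bonds are these: H1-O1 reaches half of its change at 34% of the stretch of the path in which the bonds change, and C7-C9 reaches half of its change at 59% of that stretch. The calculation also reports that the path has a single stage.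

Beyond the summit the atoms to watch are C9 and its two possible partners, N4 on one hand and C7 on the other. On the product side, at 74% of the stretch of the path in which the bonds change the electronic energy at B3LYP-D3(BJ)/def2-SVP in the gas phase is 52.7 kcal/mol above the complex of the two partners, with C7-C9 at 2.10 Å (bond order 0.70), N3-H1 at 1.02 Å (0.84), C9-N4 at 2.33 Å (0.14), H1-O1 at 1.79 Å (0.07).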